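The reaction as drawn, `F[C:5]F.COC(OC)[CH:3]=[C:2](C)C>>COC(OC)[C@H:3]1[C:5](F)(F)[C:2]1(C)C`, has two methyl groups on C2 and a dimethoxymethyl group on C3, the two ends of a carbon-carbon double bond. As drawn, from left to right, this step is an addition of a singlet carbene to an alkene (cyclopropanation). The left side holds two molecules. The carbene `F[C:5]F` is difluorocarbene, whose carbon C5 carries two fluorine atoms and has no other bond on this side. The alkene `COC([CH:3]=[C:2](C)C)OC` is the second molecule; beside the dimethoxymethyl group, C3 bears one hydrogen, and C2 bears none. The two methoxy groups share one carbon, an acetal carbon, attached directly to C3. The right side holds one molecule, `COC(OC)[C@@H:3]1[C:2](C)(C)[C:5]1(F)F`, a cyclopropane with a ring of three carbon atoms. C5 is now bonded to both former alkene carbons: C5-C3 and C5-C2 are the two new bonds, and no bond breaks as drawn. C3-C2 drops to a single bond and forms the third side of the ring. The drawing of the product fixes one configuration at C3, the single stereocentre of the molecule. The two reaction energies told here are taken between the separate, relaxed molecules of the two sides, as the product side's energy less the reactant side's; throughout this class two molecules become one; everything here is at B3LYP-D3(BJ)/def2-SVP in the gas phase, the geometries and harmonic frequencies too. This step has an electronic reaction energy of -56.2 kcal/mol; with zero-point energy it stands at -51.9 kcal/mol: a correction of +4.3 kcal/mol. Joining two molecules into one turns part of their free motion into vibrations; each vibration holds zero-point energy even at absolute zero, and the product side carries more of that energy. Across all classes, over 22,029 computed steps in which two molecules become one (none larger than 28 non-hydrogen atoms), the middle one of the corrections is +4.5 kcal/mol; four in five stay between +3.4 kcal/mol and +5.6 kcal/mol; so a step of no known class is estimated by its electronic reaction energy plus 4.5 kcal/mol, with 1.1 kcal/mol as the margin. That margin comes from the classes counted, most of them cycloadditions, and holds less often outside them. In this one class 134 steps are counted: median correction +4.0 kcal/mol, four fifths of them between +3.6 kcal/mol and +4.3 kcal/mol; this step lies at the upper end of that range. The class's rule gives a further step's reaction energy with zero-point energy as its electronic reaction energy plus 4.0 kcal/mol, give or take 0.4 kcal/mol, as far as that range reaches from the median; neither margin says how accurate a reaction energy is at this level: each measures the spread of the correction. For this step the count of molecules alone leads to -51.7 kcal/mol, the calculation to -51.9 kcal/mol: a gap of 0.2 kcal/mol, inside the count's margin of 1.1 kcal/mol. By the class's rule the estimate is -56.2 kcal/mol plus 4.0 kcal/mol, or -52.2 kcal/mol: a gap of 0.3 kcal/mol to the computed -51.9 kcal/mol, inside that rule's margin of 0.4 kcal/mol; the nearer estimate is the coarser one.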